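Which bonds change in the step `CC[C@@H:7]1[CH2:9][C:3](C(F)(F)F)=[N:1]1>>CC/[CH:7]=[N:1]/[C:3](C(F)(F)F)=[CH2:9]`, how far has each come at the transition state, and where does the step end?

C9-C7 breaks, and it is the one bond that the drawing takes apart. C9-C3 rises to a double bond, N1-C7 rises to a double bond, and C3-N1 drops to a single bond. As drawn, from left to right, this step is a four-electron ring opening of a 1-azetine. The reactant is a four-membered ring. The trifluoromethyl group stands on C3, the ethyl group stands on C7, and C9 is a methylene carbon.

The drawing leaves several questions open. How far has C9-C7 stretched at the transition state? How much of its bond order has gone by then, and what have the neighbouring ring bonds reached? Where does this point lie between reactant and product, and how many stages does the path have? Does charge move between the two ends of the breaking bond?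

The optimised structures have C9-C7 at 1.57 Å at the reactant end of the path and C9-C7 at 2.11 Å at the transition state. Here the charges are IAO charges and the bond orders are of Wiberg's kind, in the IAO basis, at B3LYP-D3(BJ)/def2-SVP. C9-C7 stands at 44% of its change in bond order at the transition state, with a C9-C7 bond order of 0.57. Beside it, the saddle point has a C9-C3 bond order of 1.32, an N1-C7 bond order of 1.30 and a C3-N1 bond order of 1.57. The transition state is central, and the path has a single stage.

For the two ends of the breaking bond, the calculation places -0.30 e on C9 at the reactant end of the path and 0.03 e on C7. Then come -0.35 e on C9 at the transition state and 0.07 e on C7.

How high is the barrier? For the energies, unless something else is named, an energy here is an electronic energy at ωB97M-V/def2-TZVP on geometries from B3LYP-D3(BJ)/def2-SVP in the gas phase, and a barrier is counted from the reactant at its lowest located minimum. The calculation gives a 34.2 kcal/mol barrier in electronic energy above the reactant at its lowest located minimum at ωB97M-V/def2-TZVP//B3LYP-D3(BJ)/def2-SVP in the gas phase. And with a continuum of acetonitrile around the molecule? Going from the gas phase to the SMD (solvation model based on density) continuum model of acetonitrile at B3LYP-D3(BJ)/def2-SVP, in electronic energy, moves the barrier, counted from the reactant at its lowest located minimum, by 0.7 kcal/mol, which counts as about the same. The step ends at a reaction energy of -6.0 kcal/mol in electronic energy between the separate, relaxed molecules of the two sides at ωB97M-V/def2-TZVP//B3LYP-D3(BJ)/def2-SVP in the gas phase.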